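Two bonds have to be made in `Clc1ccccc1[C:4]#[N+:1][O-:5].FC(F)(F)[C:3]#[CH:6]>>FC(F)(F)[c:3]1[c:4](-c2ccccc2Cl)[n:1][o:5][cH:6]1`: C4-C3 and O5-C6. No bond is drawn as breaking outright. C4 stays joined to N1, N1 stays joined to O5, and C3 stays joined to C6, each pair now inside a ring. One partner is `[O-:5][N+:1]#[C:4]c1ccccc1Cl`, in which the chain C4, N1, O5 carries a formal positive charge on N1 and a formal negative charge on O5. A benzene ring with a chlorine next to its point of attachment sits on C4. The other partner is `[CH:6]#[C:3]C(F)(F)F`: C3 bears the trifluoromethyl group and C6 bears the one hydrogen, and a triple bond joins the two. Each new bond links an atom of one partner to an atom of the other. The drawn product, `FC(F)(F)[c:3]1[cH:6][o:5][n:1][c:4]1-c1ccccc1Cl`, holds a five-membered ring with one nitrogen and one oxygen next to each other. Going round it, the atoms are C3, C4, N1, O5 and C6. The trifluoromethyl group stands on C3, the benzene ring stands on C4, and C6 keeps its hydrogen.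

As drawn, from left to right, this step is a 1,3-dipolar cycloaddition of a nitrile oxide to an alkyne.

What the drawing leaves open is the height of the barrier and the place of the transition state on the path. Two conventions apply to all that comes next. Here the level is B3LYP-D3(BJ)/def2-SVP in the gas phase, energies are told in electronic energy and a barrier is measured from the complex of the two partners, save where something else is named. Bond orders are Wiberg bond orders in the IAO basis.

The atoms to watch are C4 with C3 and O5 with C6, the two pairs that end up bonded. In the calculation, at 1% of the stretch of the path in which the bonds change, the electronic energy at B3LYP-D3(BJ)/def2-SVP in the gas phase is 9.8 kcal/mol above the complex of the two partners, with C4-C3 at 2.60 Å (bond order 0.06), O5-C6 at 2.46 Å (0.07). Where does the transition state lie on this stretch? The transition state lies at 28% of the stretch of the path in which the bonds change. And how far have the forming bonds changed at that point? At the transition state the two forming bonds stand, on average, at 20% of their change in bond order; under 40% counts as early and over 60% as late, so it is early; the per cent of the stretch measures something else, the place on the way. How high does the transition state stand? The calculation finds a 14.8 kcal/mol barrier above the complex of the two partners, in electronic energy at B3LYP-D3(BJ)/def2-SVP in the gas phase. Beside it comes a 16.5 kcal/mol barrier above the complex of the two partners, in electronic energy at ωB97M-V/def2-TZVP//B3LYP-D3(BJ)/def2-SVP in the gas phase. The path runs in one stage.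

Back at C4-C3 and O5-C6, at 75% of the stretch of the path in which the bonds change, the electronic energy at B3LYP-D3(BJ)/def2-SVP in the gas phase is 25.3 kcal/mol below the complex of the two partners, with C4-C3 at 1.71 Å (bond order 0.92), O5-C6 at 1.72 Å (0.84). From the point at 75% of that stretch the energy has 49.5 kcal/mol yet to fall to the minimum at the product end of the path. The calculation gives a reaction energy of -74.8 kcal/mol between the minima at the two ends of the path, in electronic energy at B3LYP-D3(BJ)/def2-SVP in the gas phase.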